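`COc1cc(O)[c:4]([C@H:2]2[CH2:1][C@H:7]([c:8]3ccc(O)cc3)[O:5][C@@H:6]([CH2:3]Cc3ccc(O)cc3)[CH2:9]2)c2c1C(=O)C[C@@H](c1ccc(O)cc1)O2`

A chain ending in a hydroxyphenyl ring hangs from C6 through C3, and a hydroxyphenyl ring sits on C7 through C8. Through C4, C2 carries a benzene ring bearing a methoxy group and a hydroxyl, fused to an oxygen-containing ring with a ketone and a further hydroxyphenyl ring.

`COc1cc(O)[c:4]([C@H:2]2[CH2:1][C@H:7]([c:8]3ccc(O)cc3)[O:5][C@@H:6]([CH2:3]Cc3ccc(O)cc3)[CH2:9]2)c2c1C(=O)C[C@@H](c1ccc(O)cc1)O2`

The moving atoms, read along C9-C6-O5-C7-C1-C2, close a ring through the C2-C9 bond, with O5 flanked by C6 and C7 and facing C2 across the ring. The step is a tetrahydropyran ring leaving its chair. The two minima are a chair and a twist-boat. The origin of the coordinates and energies is OrbMol v2 (a neural network potential).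

The forecaster took the crest of the unsubstituted ring on the way to a twist-boat as the baseline, and judged the short carbon-oxygen bonds and the bare O5 to make torsion on that side slightly cheaper than in the all-carbon ring. C3 and C8 stood trans across the oxygen, so the forecaster reasoned that the starting chair carried the aryl on C8 axially, pressed against the axial hydrogens on C6 and C2, and began already strained. As the ring twisted, that aryl was thought to swing toward a pseudo-equatorial position and shed the contact, bringing the crest down relative to the start. The chain at C3 was taken to stay roughly equatorial, or isoclinal at worst, at little cost. The main resistance was placed at the fused aryl at C4, whose ortho hydroxyl and fused ring flanked C2 and which had to remain pseudo-equatorial while C1, C2 and C9 eclipsed, adding some gauche strain, perhaps with a slight rotation to accommodate it. A weak contact of the phenol hydroxyl with O5 or an aromatic face seemed unlikely to change much. On balance the forecaster judged the release of axial strain to outweigh the added crowding, and placed the barrier a little below the parent ring's value.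

C3 on C6 is equatorial, C8 on C7 is axial and C4 on C2 is equatorial in the starting chair. Whether this chair is the lower of the two was not computed. The measure is gas-phase electronic energy, from the starting form, where nothing else is named. The ring makes a climb of 3.0 kcal/mol in electronic energy to the saddle point, and the same step carries 3.8 kcal/mol as the free energy of activation at 298 K (low modes treated after Grimme). The path began from one initial conformer. The guess for the barrier in electronic energy, 8.5 kcal/mol, came out 5.5 kcal/mol too high. The potential was trained to match ωB97M-V in def2-TZVPD. The total pucker of the ring reads 0.59 Å at the top of the barrier, against 0.54 Å in the chair and 0.73 Å in the twist-boat. The profile closes with 4.0 kcal/mol in electronic energy for the reverse step. The second minimum sits 1.0 kcal/mol below the first in electronic energy. In free energy at 298 K, end minus start is -0.2 kcal/mol. This is the first leg of a ring inversion; the way on to the other chair was not computed.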